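`CCC(=O)[N-:9][N+:6](C)=[CH2:3].N#CC[CH:7]=[CH2:4]>>CCC(=O)[N:9]1[N:6](C)[CH2:3][CH2:4][C@H:7]1CC#N`

`CCC(=O)[N-:9][N+:6](C)=[CH2:3].C[CH:7]=[CH2:4]>>CCC(=O)[N:9]1[N:6](C)[CH2:3][CH2:4][C@H:7]1C`

Each of the two reactions drawn here, read from left to right, is a 1,3-dipolar cycloaddition of an azomethine imine to an alkene.

The single change between the two structures is the group on C7: a cyanomethyl group in the cyanomethyl member, a methyl group in the methyl member. C7 gains a bond in the reaction, so the changed group sits directly on a reacting atom. In the cyanomethyl member, the cyano group stands one carbon out from C7.

Both members use the same azomethine imine. C3 is a methylene end, double-bonded to N6; N6 carries a methyl group and the positive charge; N9 carries the negative charge and a propanoyl group. The alkene is allyl cyanide in the cyanomethyl member and propene in the methyl member, with C4 as its methylene end and C7 as its substituted carbon.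

In both reactions two bonds form: C3-C4 between the two methylene ends, and N9-C7 between the acylated nitrogen and the substituted alkene carbon. C3-N6 drops to a single bond, and C4-C7 drops to a single bond.

Each product is a pyrazolidine, a saturated five-membered ring with its two nitrogens adjacent. The ring runs N9, N6, C3, C4, C7 and back to N9, the formal charges are gone, and C7 carries the changed group beside N9.

Two barriers that lie 1.0 kcal/mol or less apart count as too close to call; every barrier below is computed at B3LYP-D3(BJ)/def2-SVP in the gas phase; one set of geometries, from B3LYP-D3(BJ)/def2-SVP, serves both kinds of energy, and the harmonic frequencies come from there too; the two barriers have the same kind of zero: the separated molecules; the zero-point-corrected energy is the electronic energy plus the zero-point energy of the harmonic vibrations. The members are compared by their endo transition states, and the exo ones are left out.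

The cyanomethyl member's barrier stands at 4.7 kcal/mol and the methyl member's at 7.0 kcal/mol in electronic energy: the cyanomethyl member has the lower barrier, by 2.3 kcal/mol.

For the cyanomethyl member the barrier in the zero-point-corrected energy is 6.4 kcal/mol, for the methyl member it is 8.7 kcal/mol; the gap is 2.3 kcal/mol, and the lower barrier is the cyanomethyl member's.

The change from electronic energy to the zero-point-corrected energy moves the cyanomethyl member's barrier by +1.7 kcal/mol and the methyl member's by +1.7 kcal/mol: taken as the methyl member's barrier less the cyanomethyl member's, the gap is +2.3 kcal/mol before the change and after, the same to the tenth.

Taking the counted pairs of the class together, 105 pairs of 134 reactions, the sizes of the moves have these medians: 1.6 kcal/mol for a barrier, 0.2 kcal/mol for a gap; for eight of ten gaps the move is 0.5 kcal/mol or less; where the gap is called in electronic energy, in 79 pairs, the order holds in the zero-point-corrected energy in 79, turns in none and is too close to call in none; this pair is one of those counted.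

Turning to a further pair of the class, the gap in the zero-point-corrected energy is estimated as the gap in electronic energy, plus or minus 0.5 kcal/mol in eight cases of ten; the barriers themselves move at least twice as far: 1.6 kcal/mol in the median against 0.2 kcal/mol; the 0.5 kcal/mol comes from the spread of the gaps' moves and says nothing of the error of the harmonic treatment.

With 0.0 kcal/mol, the move of this pair's gap lies within the allowance of 0.5 kcal/mol; the order of the two holds, with the cyanomethyl member the lower in electronic energy as in the zero-point-corrected energy.

How often such an estimate holds was counted on some computed cases of the class; for further cases it may hold less often.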